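A: Begin with what the forecaster could see: the two drawn structures, the four bonds that change, the method and the medium. It saw no number of the calculation. The reactant is `[H]/N=[C:8](\C)[NH:3]/[CH:5]=[CH:6]/O` and the product is `[H]/N=[C:8](\C)[C@H:6](O)/[CH:5]=[N:3]/[H]`.

B: What do the drawings alone say?

A: In the reactant C8 carries a methyl group and an imine nitrogen, and it is bonded to N3. N3 is bonded to C5, C5 is double-bonded to C6, and C6 bears the hydroxyl group. In the product N3-C8 is broken and C8-C6 is a new bond. N3-C5 rises to a double bond, and C6-C5 drops to a single bond. The reacting atoms N3, C5, C6 and C8 form a ring of four atoms at the transition state.

B: How did the forecaster get from there to a barrier?

A: The forecaster reasoned that a four-centre shift of a carbon fragment should be costly. It thought that the breaking bond would be strong, stabilised by delocalisation within the amidine unit. It also expected poor overlap for the forming bond in so small a ring. The forecaster thought the hydroxyl group on C6 and the imine nitrogen on C8 could soften the cost through some charge separation. Its barrier was the one it expected for carbon shifts of this kind.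

B: And the shape of the transition state?

A: The forecaster reasoned that the two sides should come out close in energy, so it expected bond making and bond breaking to be balanced. It pictured both the breaking and the forming bond as stretched contacts, and it expected a central transition state.

B: Then the geometry. What does the saddle point show?

A: The calculation gives 2.00 Å for C8-C6 and 1.51 Å for N3-C8 at the transition state.

B: And in bond orders?

A: A word on definitions: charges are IAO charges and bond orders are Wiberg bond orders in the IAO basis, at B3LYP-D3(BJ)/def2-SVP on the data set's geometries. The calculation gives C8-C6 with a bond order of 0.43 at the transition state and N3-C8 with a bond order of 0.88. The other two ring bonds appear as N3-C5 with a bond order of 1.60 and C6-C5 with a bond order of 1.17.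

B: How far has each of the two come?

A: On the shares: C8-C6 stands at 44% of its change in bond order, and N3-C8 stands at 24% of its change in bond order. On the pair: the two forming and breaking bonds have made 34% of their change in bond order on average.

B: Now the energies. Under which convention?

A: For all of them, the level is B3LYP-D3/TZVP in the gas phase and the energies are given in electronic energy, unless something else is named; a barrier is counted from the reactant as the data set optimised it on its own. Bond orders and charges are ours, at B3LYP-D3(BJ)/def2-SVP on the geometries of the RGD1 data set; the energies are that set's own, at B3LYP-D3/TZVP; the set assigned the saddle point to this reaction with a trained classifier, and it reports no path followed from it at a DFT level. The calculation gives a barrier of 69.7 kcal/mol in electronic energy at B3LYP-D3/TZVP in the gas phase (above the reactant as the data set optimised it on its own).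

B: And the balance between the two sides?

A: The calculation gives a reaction energy of -0.2 kcal/mol in electronic energy at B3LYP-D3/TZVP in the gas phase (between the molecules of the two sides, each as the data set optimised it on its own). For the back reaction it gives a reverse barrier of 70.0 kcal/mol in electronic energy at B3LYP-D3/TZVP in the gas phase (above the product as the data set optimised it on its own).

B: Take the verdicts one at a time. The barrier?

A: On the barrier: the blind forecast of 45.0 kcal/mol for the barrier in electronic energy at B3LYP-D3/TZVP in the gas phase (above the reactant as the data set optimised it on its own) lies 24.7 kcal/mol under the calculated value.

B: The forming bond?

A: On its length: the blind forecast of 2.10 Å for C8-C6 at the transition state is 0.10 Å longer than the calculated value and counts as a hit.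

B: The breaking bond?

A: On its length: the forecast of 2.00 Å for N3-C8 is 0.49 Å longer than the calculated value.

B: And the position of the transition state?

A: On that: the blind forecast that the transition state would be central does not hold: this is an early transition state.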